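`N#[C:9][CH2:4]/[C:3](N)=[N:1]/N`

Two bonds carry this step: N1-C9 forms and C4-C9 breaks. The starting material is `N#[C:9][CH2:4]/[C:3](N)=[N:1]/N`, in which the cyano carbon C9 hangs on the methylene carbon C4, and C4 is attached to C3. C3 bears an amino group and is double-bonded to N1, which in turn carries its own amino group. The product is `N#[C:9][N:1](N)[C:3](N)=[CH2:4]`. Here the cyano group sits on N1, and C4 has become a terminal methylene carbon. The drawn structures show the remaining changes too: C4-C3 rises to a double bond, and C3-N1 drops to a single bond. Written out whole, the step is `N#[C:9][CH2:4]/[C:3](N)=[N:1]/N>>N#[C:9][N:1](N)[C:3](N)=[CH2:4]`.

So the cyano group walks from one end of a three-atom chain, C4, C3, N1, to the other end. At the saddle point the reacting atoms C9, C4, C3 and N1 form a ring of four atoms.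

The saddle point and the minima on both sides of it were optimised at B3LYP-D3(BJ)/def2-SVP. Every other level named below is a single point on those structures. For somebody who wants to use such a number, the questions are practical ones. How high is the climb for moving a cyano group in this way? What does the product cost against the starting material? And how much does the answer move when the level is changed while the structures stay as they are?

A word on bookkeeping: what follows is electronic energy at B3LYP-D3(BJ)/def2-SVP in the gas phase wherever nothing else is named, with each barrier counted from the minimum at the reactant end of the path.

For the climb, with the saddle point and the minima on both sides kept as optimised at B3LYP-D3(BJ)/def2-SVP, the barrier in electronic energy above the minimum at the reactant end of the path in the gas phase comes to 55.9 kcal/mol at B3LYP-D3(BJ)/def2-SVP, 60.6 kcal/mol at M06-2X/def2-TZVP and 60.1 kcal/mol at ωB97M-V/def2-TZVP.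

Now the reaction energy, taken through the levels in the same order. At the geometry's own level the calculation finds a 16.9 kcal/mol reaction energy in electronic energy between the minima at the two ends of the path at B3LYP-D3(BJ)/def2-SVP in the gas phase. The second level returns a 19.4 kcal/mol reaction energy in electronic energy between the minima at the two ends of the path at M06-2X/def2-TZVP//B3LYP-D3(BJ)/def2-SVP in the gas phase. From the third comes a 20.5 kcal/mol reaction energy in electronic energy between the minima at the two ends of the path at ωB97M-V/def2-TZVP//B3LYP-D3(BJ)/def2-SVP in the gas phase.

That leaves the shifts in the climb against the level of the geometry. For this saddle point, going from B3LYP-D3(BJ)/def2-SVP to M06-2X/def2-TZVP//B3LYP-D3(BJ)/def2-SVP, in electronic energy in the gas phase, raises the barrier, counted from the minimum at the reactant end of the path, by 4.7 kcal/mol. For the other single-point level, going from B3LYP-D3(BJ)/def2-SVP to ωB97M-V/def2-TZVP//B3LYP-D3(BJ)/def2-SVP, in electronic energy in the gas phase, raises the barrier, counted from the minimum at the reactant end of the path, by 4.2 kcal/mol.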